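Both reactions start from the same carbon-nitrogen-carbon unit, `[CH:9]#[N+:3][CH2-:5]`, with a formal positive charge on N3 and a formal negative charge on C5. In the methoxy member the alkene is `C/[CH:8]=[CH:7]/OC`, and in the methyl member it is `C/[CH:7]=[CH:8]/C`. Both alkenes carry a methyl group on C8, and the group that varies stands on C7. That carbon is itself a reacting atom. Two bonds form, C9-C7 at the carbon with the varied group and C5-C8 at its neighbour, while C7-C8 drops to a single bond and C9-N3 drops from a triple to a double bond. The products are the five-membered rings `CO[C@H]1C=NC[C@@H]1C` and `C[C@@H]1C=NC[C@H]1C`.

The forecaster reasoned that the difference between the two members would be electronic. The forecaster argued that the barrier would hang mainly on how low the empty orbital of the alkene would sit toward a filled orbital concentrated on C5. A methyl group on C7 should raise the alkene orbitals, and oxygen lone-pair donation from a methoxy group should raise them further. That should make the methoxy alkene a poorer acceptor and weaken the main orbital interaction. The forecaster thought that attack of C5 at C8 would only limit this penalty, and it thought that the C9-C7 end would gain nothing from the methoxy group. The forecaster expected the methyl member to have the lower barrier, and it guessed a figure for the gap.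

What follows is electronic energy at ωB97M-V/def2-TZVP on geometries from B3LYP-D3(BJ)/def2-SVP in the gas phase wherever nothing else is named, with each barrier counted from the separated molecules. As to the ordering of the two members, the blind forecast that the methyl member would have the lower barrier holds: the barrier in electronic energy above the separated molecules at ωB97M-V/def2-TZVP//B3LYP-D3(BJ)/def2-SVP in the gas phase for the methoxy member, 12.8 kcal/mol, is higher than that for the methyl member, 10.5 kcal/mol. The blind forecast of 2.0 kcal/mol for the gap by which the methyl member would lie below the other, both barriers taken in electronic energy above the separated molecules at ωB97M-V/def2-TZVP//B3LYP-D3(BJ)/def2-SVP in the gas phase, came out 0.3 kcal/mol too small, which counts as a hit. In the calculation, the barrier in electronic energy above the separated molecules at ωB97M-V/def2-TZVP//B3LYP-D3(BJ)/def2-SVP in the gas phase of the methoxy member lies 2.3 kcal/mol above that of the methyl member.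

By bond order is meant the Wiberg bond order in the IAO basis, by charge the IAO charge, at B3LYP-D3(BJ)/def2-SVP. The varied group stands on C7. The next bond to ask about is C9-C7, the new bond at that carbon. The optimised structures show C9-C7 at 2.41 Å and C5-C8 at 2.44 Å at the transition state of the methyl member and C9-C7 at 2.44 Å and C5-C8 at 2.37 Å at the transition state of the methoxy member. The two members are about the same in the C9-C7 distance and the charge on C5, all at the transition state. The other new bond is C5-C8, at the carbon next to C7. C5-C8 at the transition state of the methyl member, 2.44 Å, is longer than that bond at the transition state of the methoxy member, 2.37 Å. Within the methoxy member, C9-C7 at the transition state of the methoxy member, 2.44 Å, is longer than C5-C8, 2.37 Å. Turning to how evenly the two bonds form, at the transition state of the methyl member, C5-C8 and C9-C7 are about equally far along, and at the transition state of the methoxy member, C5-C8 and C9-C7 are about equally far along. For the position along the path, the transition state is early in both members.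

Charges on the two alkene carbons come next. At the carbon that bears the varied group, the charge on C7 at the transition state of the methoxy member, 0.06 e, is more positive than that at the transition state of the methyl member, -0.13 e. At its neighbour, the charge on C8 at the transition state of the methyl member, -0.16 e, is more positive than that at the transition state of the methoxy member, -0.22 e. For the end of the step, the reaction energy in electronic energy between the separate, relaxed molecules of the two sides at ωB97M-V/def2-TZVP//B3LYP-D3(BJ)/def2-SVP in the gas phase for the methoxy member, -71.4 kcal/mol, is higher than that for the methyl member, -74.9 kcal/mol.

Which way does the C5-C8 distance at the transition state go with the barrier in this pair?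

In this pair the lower barrier in electronic energy above the separated molecules at ωB97M-V/def2-TZVP//B3LYP-D3(BJ)/def2-SVP in the gas phase goes with the longer C5-C8 distance at the transition state.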